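Let us begin at the board with the reaction as drawn: `c1cnc(CCCNc2nc(NCc3c(C)nc(C)s3)c(C)[c:3]([Cl:5])n2)cc1.C[NH:8]C>>[c:3]1(nc(NCCCc2ncccc2)nc(c1C)NCc1c(C)nc(C)s1)[NH+:8](C)C.[Cl-:5]`. The ring in the middle of the substrate has six atoms, two of them nitrogen. C3 in that ring is bonded to Cl5, to a ring nitrogen and to a ring carbon that bears a methyl group. In the dimethylamine, N8 carries two methyl groups and one hydrogen. On the right, N8 has all three of these and C3 as well, with a formal positive charge, and the chlorine stands alone as chloride. C3-N8 forms and C3-Cl5 breaks in the same step. As drawn, the step is an attack by a neutral amine on a heteroaryl carbon that carries chlorine.

How high is the barrier of this step? And which number do we mean by that word, when one saddle point can be quoted in more than one kind of energy and from more than one zero? On this board we keep the setting: gas-phase electronic energy, with barriers counted from the separated molecules, where nothing else is named. OrbMol v2 (a neural network potential) yielded both geometries and energies. For this step the computation returns a 19.0 kcal/mol barrier in electronic energy above the isolated molecules. A single initial conformer lies behind the barrier.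

Now the kind of energy. The treatment of low modes after Grimme places the entropy of each vibration between that of a harmonic oscillator and that of a free rotor, the softer the vibration, the closer to the rotor, while zero-point energy and enthalpy stay harmonic. In the calculation the step has a 32.5 kcal/mol barrier in free energy (Grimme's treatment of low modes, at 298 K and 1 atm) above the isolated molecules. Put as a shift, the barrier measured from the separate molecules climbs by 13.5 kcal/mol when free energy takes the place of electronic energy.

Next, from where do we count? Two partners offer us a second zero. Back in electronic energy, the computed step shows a 25.0 kcal/mol barrier in electronic energy above the complex of the two partners. The electronic barrier is 6.0 kcal/mol higher from the complex of the two partners than from the isolated molecules. In free energy, this second zero carries a 26.4 kcal/mol barrier in free energy above the partners' complex.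

What lies on the product side? This step has a reaction energy that comes to -12.3 kcal/mol in electronic energy from the first minimum to the last, where the products stay together as an ion pair (from the complex, not from the isolated molecules). The potential aims to copy ωB97M-V with def2-TZVPD. The energy of the saddle point was lowered by three tenths of a kcal/mol, to agree with DFT on similar steps.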